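Begin at the reactant end, where two separate molecules stand and every bond is as drawn on the left: `C[C:9]#[N+:1][CH2-:3].COC(OC)/[CH:8]=[CH:4]\C>>COC(OC)[C@H:8]1[CH2:3][N:1]=[C:9](C)[C@H:4]1C`. Trust nothing in that line until the labels have been read. In the first partner, C9 carries a methyl group and is triple-bonded to N1, which bears the formal plus charge; N1 in turn holds C3, a methylene end with the formal minus charge. In the second partner, C8 and C4 share a double bond; C8 carries a carbon with two methoxy groups, and C4 carries a methyl group.

On the right, the product holds a five-membered ring. Read round it, the atoms are C8, C3, N1, C9 and C4, with a double bond between N1 and C9. Two bonds form, C9-C4 and C3-C8, and C4-C8 drops to a single bond. C4 and C9 each carry a methyl group and end up bonded to each other. The step drawn here, read from left to right, is a 1,3-dipolar cycloaddition of a nitrile ylide to an alkene.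

Two things need checking against that drawing: the height of the path and the order in which the two new bonds arrive. First the terms. The setting, unless another is named: electronic energy, B3LYP-D3(BJ)/def2-SVP, the gas phase, with a barrier measured from the complex of the two partners. Bond orders are Wiberg bond orders in the IAO basis and charges are IAO charges.

Look at C9 and C4, then at C3 and C8: what separates each pair? The point at 25% of the stretch of the path in which the bonds change has an electronic energy at B3LYP-D3(BJ)/def2-SVP in the gas phase of 8.8 kcal/mol above the complex of the two partners, with 2.58 Å for C9-C4 (bond order 0.12), 2.71 Å for C3-C8 (0.10).

Where does the transition state lie? The transition state comes at 40% of the stretch of the path in which the bonds change. How high is it? The calculation gives a 10.0 kcal/mol barrier in electronic energy above the complex of the two partners at B3LYP-D3(BJ)/def2-SVP in the gas phase. Beside it stands an 11.2 kcal/mol barrier in electronic energy above the complex of the two partners at ωB97M-V/def2-TZVP//B3LYP-D3(BJ)/def2-SVP in the gas phase.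

How far have the two forming bonds come at that transition state? Early or late is judged here by the bond orders: on average the two forming bonds have come 23% of their way at the transition state (early under 40%, late over 60%), which makes it early; the place on the way, in per cent of the stretch, is a second measure. Does one of C9-C4 and C3-C8 stand further on there? At the transition state, C9-C4 and C3-C8 are about equally far along.

A single snapshot proves little, so test the whole path: does either bond pull away from the other? Along the path C3-C8 and C9-C4 change together. Where does each reach its midpoint? C9-C4 is half changed at 58% of the stretch of the path in which the bonds change, and C3-C8 is half changed at 58% of that stretch. Along the path the bonds change in one stage.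

Now C9 and C4 once more, and C3 and C8: how close has each pair come further along? The point at 76% of the stretch of the path in which the bonds change has an electronic energy at B3LYP-D3(BJ)/def2-SVP in the gas phase of 13.8 kcal/mol below the complex of the two partners, with 2.01 Å for C9-C4 (bond order 0.73), 1.98 Å for C3-C8 (0.76). From the point at 76% of that stretch the energy has 51.3 kcal/mol yet to fall to the minimum at the product end of the path. Over the whole path there is a reaction energy that comes to -65.1 kcal/mol in electronic energy between the minima at the two ends of the path at B3LYP-D3(BJ)/def2-SVP in the gas phase. On the same geometries the more reliable ωB97M-V/def2-TZVP gives this step a reaction energy of -73.3 kcal/mol.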